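To the forecaster, `C[N:8](O)[CH:4](O)[CH2:7][OH:9]>>C[N:8](O)[CH2:7][CH:4](O)[OH:9]` looked at once like a trade of partners between two neighbouring carbons. The drawing supports that reading. N8 sits on C4 in the reactant and on C7 in the product, and O9 sits on C7 in the reactant and on C4 in the product. C7-N8 and C4-O9 are the two bonds that form, and C7-O9 and C4-N8 are the two that break. C4 keeps its other hydroxyl group, and N8 keeps its methyl and hydroxyl groups. No hydrogen moves.

The forecaster pictured one single event in which N8 and O9 each bridged both carbons. That would give a four-membered arrangement of two carbons and two heteroatoms, held by four partial bonds. The forecaster reasoned that neither moving group had a low-lying empty orbital to take up electron density. It judged the hydroxyl oxygen to be a poor migrating group. The forecaster concluded that the bridged arrangement would be costly. It reasoned that the hydroxyl groups on C4 and on N8 would soften that cost slightly.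

For the geometry, the forecaster assumed a symmetric exchange. It expected the breaking and forming bonds at C4 to be of similar length. Each should be stretched beyond a normal single bond and stop short of full separation. The forecaster reasoned that C4-O9 would be slightly the shorter of the pair because oxygen was the smaller atom. It assumed that making and breaking would be evenly balanced at the top of the path. The forecaster concluded that the transition state would be central.

Now to the calculation, starting with the price of the swap. Energies are given in electronic energy at ωB97M-V/def2-TZVP//B3LYP-D3(BJ)/def2-SVP in the gas phase, unless something else is named, and a barrier is counted from the minimum at the reactant end of the path. For this step the calculation gives a 97.2 kcal/mol barrier in electronic energy above the minimum at the reactant end of the path at ωB97M-V/def2-TZVP//B3LYP-D3(BJ)/def2-SVP in the gas phase. The blind forecast of 52.0 kcal/mol for the barrier in electronic energy above the minimum at the reactant end of the path at ωB97M-V/def2-TZVP//B3LYP-D3(BJ)/def2-SVP in the gas phase lies 45.2 kcal/mol under the calculated value. The two ends of the step are separated by a reaction energy of -0.2 kcal/mol in electronic energy between the minima at the two ends of the path at ωB97M-V/def2-TZVP//B3LYP-D3(BJ)/def2-SVP in the gas phase.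

Next comes the geometry around C4, where one partner leaves and the other arrives. For the departing nitrogen, the path starts with C4-N8 measuring 1.45 Å at the reactant end of the path and passes through C4-N8 measuring 2.48 Å at the transition state. The forecast of 2.05 Å for C4-N8 is 0.43 Å shorter than the calculated value. For the arriving oxygen, the path ends with C4-O9 measuring 1.40 Å at the product end of the path and passes through C4-O9 measuring 2.02 Å at the transition state. The forecast of 2.00 Å for C4-O9 is 0.02 Å shorter than the calculated value and counts as a hit.

The other carbon needs a look as well. On C7, the oxygen starts with C7-O9 measuring 1.40 Å at the reactant end of the path and passes through C7-O9 measuring 1.79 Å at the transition state. The nitrogen ends with C7-N8 measuring 1.46 Å at the product end of the path and passes through C7-N8 measuring 2.14 Å at the transition state. For the two bonds to O9, C4-O9 at the transition state, 2.02 Å, is longer than C7-O9, 1.79 Å.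

Lengths are one measure of the bonds, and bond orders are another. Bond orders are Wiberg bond orders in the IAO basis and charges are IAO charges, at B3LYP-D3(BJ)/def2-SVP. For the two bonds that break, the bond order of C4-N8 at the transition state, 0.15, is smaller than that of C7-O9, 0.49. For the two that form, the bond order of C7-N8 at the transition state, 0.31, and that of C4-O9, 0.31, are about the same. On the atoms that move, N8 carries a charge of -0.11 e on N8 at the reactant end of the path and then a charge of -0.33 e on N8 at the transition state. O9 carries a charge of -0.54 e on O9 at the reactant end of the path and then a charge of -0.61 e on O9 at the transition state.

How far has each bond come at the top of the path? C4-N8 stands at 88% of its change in bond order, and C7-O9 stands at 52% of its change in bond order. On the forming side, C7-N8 stands at 31% of its change in bond order, and C4-O9 stands at 29% of its change in bond order. Breaking has thus come further than making, against the forecaster's guess that the two would be evenly balanced. The path has a single stage. Along the path C7-N8 lags behind C4-N8, and along the path C4-O9 lags behind C4-N8. Over the whole set, the four forming and breaking bonds have made 50% of their change in bond order on average at the transition state. The blind forecast that the transition state would be central holds: the transition state is central.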